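`C/[N:1]=[C:5](\c1ccco1)[O:4][c:7]1ccccc1>>C[N:1]([C:5](c1ccco1)=[O:4])[c:7]1ccccc1`

`CCC/[C:5](=[N:1]\C)[O:4][c:7]1ccccc1>>CCC[C:5]([N:1](C)[c:7]1ccccc1)=[O:4]`

Taken from left to right as drawn, the one reaction is a Chapman rearrangement and so is the other.

One swap separates the two reactions: the group on C5 is a 2-furyl group in the 2-furyl member and a propyl group in the propyl member. The 2-furyl group is a five-membered ring holding one oxygen, bound through the ring carbon beside that oxygen. The propyl group is an unbranched chain of three carbons, bound through its end carbon.

Each left-hand side is one molecule. Its C5 carries the swapped group, a double bond to N1 and a single bond to O4; N1 bears a methyl group, and O4 bears a phenyl ring through the ring carbon C7. Each right-hand side is one molecule too, a tertiary amide: N1 carries the methyl group and the phenyl ring, and C5 is the carbonyl carbon.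

Bond changes, the same for both members, noted once: C7-N1 is the new bond and C7-O4 is lost. O4-C5 rises to a double bond and C5-N1 drops to a single bond.

Now the place of the swapped group. On both sides it sits directly on C5, itself an atom whose bonds change, and N1 and O4 are each bonded to C5. C7 is bonded to C5 on neither side: O4 stands between them on the left-hand side, N1 on the right-hand side.

Only the kind of energy changes; level and medium stay B3LYP-D3(BJ)/def2-SVP and the gas phase; reactants and products keep the structures optimised at B3LYP-D3(BJ)/def2-SVP, where their harmonic frequencies are computed as well; two reaction energies within 1.0 kcal/mol of each other are too close to call; otherwise the more negative one is named as the lower; a reaction energy is, for both members, the difference between the reactant and the product, each at its lowest located minimum, left-hand side subtracted from right-hand side; free energy is meant at 298.15 K, with each molecule as an ideal gas at 1 atm.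

In electronic energy, -20.6 kcal/mol is computed as the reaction energy of the 2-furyl member, -21.9 kcal/mol as that of the propyl member; the two differ by 1.3 kcal/mol, with the propyl member the lower.

The 2-furyl member has a reaction energy of -19.6 kcal/mol in free energy, the propyl member one of -21.5 kcal/mol: a difference of 1.9 kcal/mol, and the propyl member lies lower.

Subtracting the 2-furyl member's reaction energy from the propyl member's gives the energy of a formal exchange: the propyl member's reaction forwards, the 2-furyl member's backwards.

The step from electronic energy to free energy changes the reaction energy of the 2-furyl member by +1.0 kcal/mol and that of the propyl member by +0.4 kcal/mol; that takes the difference from -1.3 kcal/mol to -1.9 kcal/mol: a change of 0.6 kcal/mol.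

Within the class (178 counted pairs from 132 reactions), one reaction energy shifts by 1.0 kcal/mol and a pair's difference by 0.5 kcal/mol (median sizes); in eight pairs out of ten the difference changes by 0.9 kcal/mol at most; ranking is possible in electronic energy for 67 pairs: in free energy the ranking comes out the same in 55, opposite in none, too close to call in 12; that count includes this pair.

Looking ahead to the next pair of this class, take the difference in free energy to be its value in electronic energy: within 0.9 kcal/mol of that value eight times out of ten; the ranking is kept in 55 of 67 ranked pairs; one reaction energy alone shifts by 1.0 kcal/mol in the median, at least double the 0.5 kcal/mol of a difference; the accuracy of the harmonic treatment is not what these counts test.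

The rule, applied to this pair, misses by 0.6 kcal/mol, within the 0.9 kcal/mol allowed; and the propyl member keeps the lower reaction energy from electronic energy to free energy.

How often such an estimate holds was counted on some computed cases of the class; for further cases it may hold less often.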